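`CSc1ccc([N:8]=[N+:6]=[N-:5])cc1.CO[C:2]#[CH:3]`

Which bonds have to be made and broken among N8, N6, N5, C2 and C3? You can read that off the reaction as drawn: `CSc1ccc([N:8]=[N+:6]=[N-:5])cc1.CO[C:2]#[CH:3]>>CO[c:2]1[n:5][n:6][n:8](-c2ccc(SC)cc2)[cH:3]1`. The step drawn here, read from left to right, is a 1,3-dipolar cycloaddition of an azide to an alkyne.

Start with the left side, and take the azide. It is a chain of three nitrogens, N8, N6 and N5. N6 carries a formal positive charge and N5 a formal negative charge. N8 stands on a benzene ring, and the ring position opposite N8 bears a methylthio group. Now the alkyne: C2 and C3 are joined by a triple bond, C2 bears a methoxy group through its oxygen, and C3 bears a hydrogen.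

Which end of the azide meets which end of the alkyne? The labels tell you. N8-C3 forms, so the nitrogen with the aryl group bonds to the carbon with the hydrogen. N5-C2 forms, so the nitrogen with the formal negative charge bonds to the carbon with the methoxy group. Those are your two new bonds, and the drawing breaks none. Every atom of both molecules reappears on the right, and nothing leaves.

What about the multiple bonds? N8-N6 and N6-N5 are drawn double on the left and are ring bonds on the right. C3-C2 is drawn triple on the left and is a ring bond on the right as well.

What is new on the right is a five-membered ring of C2, N5, N6, N8 and C3, and its atoms carry no formal charge. In that ring C2 bears the methoxy group, C3 its hydrogen, and N8 the aryl group.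

Geometries from B3LYP-D3(BJ)/def2-SVP; on them electronic energies in the gas phase, barriers from the separated molecules. +3.7 kcal/mol: by so much this step's barrier moves from B3LYP-D3(BJ)/def2-SVP, 15.5 kcal/mol, to B3LYP-D3(BJ)/def2-TZVP, 19.2 kcal/mol. Eight of ten of the 131 steps of its class computed alike show a move between +3.0 kcal/mol and +4.9 kcal/mol, with a median of +3.6 kcal/mol: this step lies inside that span. Add the class's median to a barrier at B3LYP-D3(BJ)/def2-SVP: in eight of ten or more of these steps the sum lay within 1.3 kcal/mol of the barrier at B3LYP-D3(BJ)/def2-TZVP; on a next step of the class allow for as much. This step's own sum, 19.1 kcal/mol, misses its barrier at B3LYP-D3(BJ)/def2-TZVP by 0.1 kcal/mol: within the allowance; with nothing added the two barriers lie 3.7 kcal/mol apart; this step is one of the 131 steps counted.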